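`[CoH:1]<-1(<-[C-:3]#[O+])(<-[C-]#[O+])(<-[P:2](C)(C)C)<-[CH:4](CN(OCc2ccc(OC)cc2)c2ncccc2)=[CH2:6]1`

A: The organic partner is an allyl amine: its nitrogen carries a pyridyl ring and a methoxybenzyloxy group, and its alkene C4-C6 sits side-on on Co1.

B: Co1 also carries the hydride H1, and the side chain hangs from C4. Here is the step.

`[CoH:1]<-1(<-[C-:3]#[O+])(<-[C-]#[O+])(<-[P:2](C)(C)C)<-[CH:4](CN(OCc2ccc(OC)cc2)c2ncccc2)=[CH2:6]1>>[Co:1]([C@@H:4](CN(OCc1ccc(cc1)OC)c1ncccc1)[CH3:6])(<-[C-:3]#[O+])(<-[P:2](C)(C)C)<-[C-]#[O+]`

A: What kind of step is this?

B: The step is a hydride shift from cobalt to the end carbon of a bound alkene.

A: What else sits on the metal?

B: In the starting complex Co1 bears trimethylphosphine and two carbon monoxide ligands. On Co1, P2 starts opposite H1, and at the end it stands beside H1. The alkene starts turned across the bond from Co1 to H1 and must line up on the way.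

A: Which bonds change?

B: C6-H1 forms, and Co1-H1 and Co1-C6 pass into an agostic contact. It is not drawn, but at the end H1 and C6 are still held by Co1, an agostic contact. In the drawn end, Co1 holds C4 as a secondary alkyl, and C6 has become a methyl group.

A: Which method supplied the structures and energies?

B: The neural network potential OrbMol v2 supplied the coordinates and energies; OrbMol v2 approximates ωB97M-V/def2-TZVPD, and a small network taught at that level on like steps corrected geometries and energies alike. The complex was computed as a singlet throughout.

A: The forecaster saw the structures, the type of step, the method and a remark on the start, and no number. The forecaster reasoned that the strongly accepting carbonyls held the alkene in the equatorial plane, and it folded the cost of turning that alkene into the barrier. It judged that the strongly donating phosphine loosened the hydride somewhat and that hydrogen moved easily, which made the migration fairly undemanding. It then reasoned that placing cobalt on the substituted carbon C4 pressed the side chain, with its nitrogen, pyridyl and benzyloxy groups, against the phosphine and carbonyls, which added to the barrier. It expected a moderately uphill step, weighing a strong new carbon-hydrogen bond against a weak bond from the secondary alkyl to cobalt and the loss of the alkene from the metal. It reasoned that a contact with a β-hydrogen or the side chain partly relieved the open site. It expected a fairly late saddle point, with a tight contact among Co1, H1 and C6 that kept H1 nearer cobalt than the final carbon distance suggested.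

B: Barriers count from the first minimum, as gas-phase electronic energy. The reactant form faces a climb of 9.8 kcal/mol to the saddle point. The barrier belongs to one starting conformer. On the barrier the forecaster said 14.0 kcal/mol, which is 4.2 kcal/mol too high. The second minimum sits 1.6 kcal/mol above the first. That leaves 8.2 kcal/mol for the reverse step. The forecast of 7.0 kcal/mol for the end minus the start came out 5.4 kcal/mol too high.

A: How far has the hydrogen travelled at the saddle point?

B: C6-H1 passes from 1.65 Å in the transition state to 1.17 Å in the product form. For C6-H1 in the transition structure the forecast stood at 1.62 Å, 0.03 Å too short. Co1-H1 stands at 1.49 Å at the transition state, against 1.45 Å in the reactant form and 1.71 Å in the product form. On Co1-H1 in the transition state the forecaster said 1.53 Å, which is 0.04 Å too long.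

A: How do the carbon contacts on the metal respond?

B: Co1-C6 moves from 2.05 Å through 2.11 Å at the saddle point to 2.18 Å. Co1-C4 moves from 2.09 Å at the saddle to 1.96 Å in the product form. C4-C6 stands at 1.40 Å at the saddle, against 1.39 Å in the reactant form and 1.49 Å in the product form. By these lengths and that of Co1-H1, the saddle point comes earlier than the forecaster expected.

A: What do the angles read?

B: The angle C4-Co1-H1 measures 88° in the transition structure, and the angle Co1-H1-C6 is 84° at the transition state.

A: And the carbonyl ligand C3?

B: At the saddle point Co1-C3 stands at 1.78 Å; it is 1.77 Å in the reactant form and 1.74 Å in the product form.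

A: What stayed outside the calculation?

B: Electronic energies contain no zero-point energy, while a hydrogen moves in this step. Forms with the ligands rearranged were not computed. No other reactive group of the molecule was tested. Which carbon ends on cobalt was set by the drawing and not found by the calculation.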